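`CC(C)[C:6]#[N+:7][O-:5].CO[C:1]#[CH:4]>>CO[c:1]1[o:5][n:7][c:6](C(C)C)[cH:4]1`

`CC(C)[C:6]#[N+:7][O-:5].CC(C)[C:1]#[CH:4]>>CC(C)[c:6]1[n:7][o:5][c:1](C(C)C)[cH:4]1`

Read from left to right, both reactions drawn here are of one class: each is a 1,3-dipolar cycloaddition of a nitrile oxide to an alkyne.

The methoxy member and the isopropyl member start from one and the same nitrile oxide: an isopropyl group on C6, C6 triple-bonded to N7, and N7 carrying O5, with a formal plus charge on N7 and a formal minus charge on O5. The partner in each is a terminal alkyne, with C1 triple-bonded to C4 and a hydrogen on C4. In both members two bonds form, C6-C4 and O5-C1, and no bond breaks outright as drawn. The C4-C1 triple bond drops to a double bond in the ring, and the C6-N7 triple bond drops to a double bond as well. The one group that changes sits on C1, directly on an atom that takes up a new bond: the methoxy member has a methoxy group there, joined through its oxygen, and the isopropyl member has an isopropyl group, joined through its central carbon. Each product is an isoxazole, a five-membered ring running O5, N7, C6, C4, C1, with the hydrogen still on C4. The methoxy member's ring carries methoxy on C1 and isopropyl on C6; the isopropyl member's ring carries isopropyl on both C1 and C6.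

No structure is optimised anew for the other kind of energy: geometries and harmonic frequencies are those of B3LYP-D3(BJ)/def2-SVP; which barrier is the lower is said only for gaps over 1.0 kcal/mol; all barriers here come from one level, B3LYP-D3(BJ)/def2-SVP, in the gas phase; both members' barriers are counted from the separated molecules; for the free energies every molecule counts as an ideal gas at 1 atm and 298.15 K; at the saddle point the two molecules move as one: of two molecules' translation and rotation only one molecule's is left, and the free energy counts that loss where the electronic energy does not.

In electronic energy one finds a barrier of 7.8 kcal/mol for the methoxy member and of 9.0 kcal/mol for the isopropyl member; between the two lies a gap of 1.2 kcal/mol, the methoxy member being the lower.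

The methoxy member comes to a barrier of 20.1 kcal/mol in free energy, the isopropyl member to one of 21.8 kcal/mol; between the two lies a gap of 1.7 kcal/mol, the methoxy member being the lower.

The methoxy member's barrier moves by +12.3 kcal/mol from electronic energy to free energy, the isopropyl member's by +12.8 kcal/mol; the gap between the two, counted as the isopropyl member's barrier less the methoxy member's, changes from +1.2 kcal/mol to +1.7 kcal/mol, by 0.5 kcal/mol.

Among 244 counted pairs that 171 reactions of the class form, barriers move by 12.2 kcal/mol in the median, gaps by 0.6 kcal/mol, each taken without its sign; in eight of ten pairs the gap moves by 1.3 kcal/mol at most; the order that is called in electronic energy, in 130 pairs, stands in free energy in 106, is turned round in 1 and is too close to call in 23; this pair is one of those counted.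

As for a further pair of this class, the estimate of the gap in free energy is the gap in electronic energy, to within 1.3 kcal/mol in eight cases of ten; a barrier by itself moves by 12.2 kcal/mol in the median, at least twice as far as a gap (0.6 kcal/mol); none of these numbers says how accurate the harmonic treatment is.

The gap of this pair moves by 0.5 kcal/mol, which lies within the 1.3 kcal/mol that covers eight cases of ten; the order of the two holds, with the methoxy member the lower in electronic energy as in free energy.

How often such an estimate holds was counted on some computed cases of the class; for further cases it may hold less often.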